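Question: which bonds change in the step `FC(F)(F)c1ccc([C:5]2=[C:3](Cl)[CH2:2][C:6](=[O:7])[CH2:1]2)cc1>>[O+:7]#[C-:6].FC(F)(F)c1ccc([C:5]([C:3](Cl)=[CH2:2])=[CH2:1])cc1`, and how high is its barrier?

Two bonds have to break, C1-C6 and C2-C6, and nothing new has to be joined between atoms that stand apart in the reactant. These two are the ring bonds of the ketone carbon C6, so that carbon leaves with O7 as carbon monoxide. The reactant is a five-membered ring of C1, C2, C3, C5 and C6. C1 and C2 are methylene carbons, one on each side of C6. C3 carries the chlorine atom, C5 carries the aryl ring with its para trifluoromethyl group, and C3 and C5 are joined by the ring double bond.

Once C6 has gone, the four carbons C1, C5, C3 and C2 remain as an open chain. C1 and C2 have each lost a bond to carbon, and each makes that good inside the chain. So C5-C1 rises to a double bond and C2-C3 rises to a double bond. The bond between them, C3-C5, drops to a single bond. The result is a diene with two methylene ends, C1 on C5 and C2 on C3. The chlorine atom stays on C3 and the aryl ring stays on C5. At the other fragment, C6-O7 is a double bond in the reactant and a triple bond in carbon monoxide. Six bonds change in all: two break and four change their order. One ring molecule gives two products.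

How high is the saddle point of this loss of carbon monoxide?

Energies are electronic, at B3LYP-D3(BJ)/def2-SVP; the barrier is counted from the minimum at the reactant end of the path; each number in a solvent rests on single points at the gas-phase geometries and is set against the gas phase; 0.5 kcal/mol or less counts as about the same. For the extrusion the calculation finds a barrier of 56.9 kcal/mol in the gas phase. In acetonitrile the conductor-like model raises the barrier by 2.1 kcal/mol and SMD raises it by 4.2 kcal/mol. In toluene the conductor-like model raises the barrier by 1.2 kcal/mol and SMD raises it by 3.4 kcal/mol. Acetonitrile leaves the barrier 0.9 kcal/mol above where toluene leaves it, both in the conductor-like model. The charges are IAO charges. The labelled atoms are, as drawn, the ring carbons C1, C2, C3, C5 and C6 and the oxygen O7, and the bonds that change at them are C1-C6 and C2-C6, which break, C2-C3 and C5-C1, which rise to double bonds, C3-C5, which drops to a single bond, and C6-O7, double in the ketone and triple in carbon monoxide. At the transition state the labelled atoms bear 0.42 e less charge, signs aside, than at the reactant end of the path. Take 100 steps computed alike whose labelled atoms bear over 0.10 e less charge, signs aside, at the transition state: acetonitrile in the conductor-like model lowers the barrier in 31 of them, leaves it about the same in 35 and raises it in 34; this step is among the 34 with the higher barrier; in SMD acetonitrile raises this step's barrier.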